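A: Start with the drawn reactant, `C[C@@H]1[C@H:10]([C:4]#[CH:3])[C@@H:1]1[CH3:7]`. It is a three-membered ring. C10 carries an ethynyl group, C4 and C3, and one hydrogen. C1 carries the methyl carbon C7, and the remaining ring carbon carries a methyl group too.

B: Which bonds does each path touch?

A: Both break the ring bond C1-C10. On path 1, written `C[C@@H]1[C@H:10]([C:4]#[CH:3])[C@@H:1]1[CH3:7]>>C[C@H]([CH:10]=[C:4]=[CH2:3])[CH:1]=[CH2:7]`, C7-H7 breaks and C3-H7 forms. C1-C7 rises to a double bond, C10-C4 rises to a double bond, C3-C4 drops from a triple to a double bond, and the reacting atoms form a ring of six at the transition state. What comes out is `C=C=C[C@@H](C)C=C`, a vinyl group and an allene on one carbon.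

B: And path 2?

A: That is `C[C@@H]1[C@H:10]([C:4]#[CH:3])[C@@H:1]1C>>C[C@H]([C-:10]=[C:4]=[CH+:3])[CH2:1]C`. C10-H10 breaks and C1-H10 forms, in a ring of three atoms. The product `[CH+:3]=[C:4]=[C-:10][C@@H](C)[CH2:1]C` is drawn with a negative formal charge on C10 and a positive one on C3.

B: What would one guess from the drawings alone?

A: The forecaster reasoned that path 1 would pass its electrons around a closed-shell six-atom loop and end in an ordinary neutral molecule. It reasoned that this opening should be demanding yet accessible. The forecaster pictured the product of path 2 as a carbene at C10 with only two bonds. It thought that such a product would lie very high, and that the transition state should lie above it. The forecaster concluded that path 1 would have the lower barrier by a wide gap.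

B: Before any energies, the conventions.

A: For the energies, the level is ωB97M-V/def2-TZVP//B3LYP-D3(BJ)/def2-SVP in the gas phase and the energies are given in electronic energy, unless something else is named; a barrier is counted from the minimum at the reactant end of the path. For the bonds, by bond order is meant the Wiberg bond order in the IAO basis, at B3LYP-D3(BJ)/def2-SVP.

B: How far has the hydrogen travelled on path 1?

A: The calculation gives that C7-H7 has made 48% of its change in bond order at the transition state of path 1, and C3-H7 has made 44% of its change in bond order. On the pair of them, C7-H7 and C3-H7 are about equally far along at the transition state of path 1.

B: The same question for path 2.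

A: There the calculation gives that C1-H10 has made 62% of its change in bond order at the transition state of path 2, and C10-H10 has made 66% of its change in bond order. For the new bond and the ring bond, at the transition state of path 2, C1-H10 and C1-C10 are about equally far along.

B: Now the barriers. Which path has the lower one?

A: On that question, the blind forecast that path 1 would have the lower barrier holds: the barrier in electronic energy above the minimum at the reactant end of the path at ωB97M-V/def2-TZVP//B3LYP-D3(BJ)/def2-SVP in the gas phase on path 1, 42.2 kcal/mol, is lower than that on path 2, 66.4 kcal/mol.

B: And the distance between them?

A: By the calculation, the barrier in electronic energy above the minimum at the reactant end of the path at ωB97M-V/def2-TZVP//B3LYP-D3(BJ)/def2-SVP in the gas phase of path 2 lies 24.2 kcal/mol above that of path 1. On the size of the gap, the blind forecast of 30.0 kcal/mol for the gap by which path 1 would lie below the other, both barriers taken in electronic energy above the minimum at the reactant end of the path at ωB97M-V/def2-TZVP//B3LYP-D3(BJ)/def2-SVP in the gas phase, came out 5.8 kcal/mol too large. The calculation's verdict is that path 1 is favoured over path 2, of the paths computed.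

B: Where do the two products end up?

A: According to the calculation, the reaction energy in electronic energy between the minima at the two ends of the path at ωB97M-V/def2-TZVP//B3LYP-D3(BJ)/def2-SVP in the gas phase on path 1, -3.2 kcal/mol, is lower than that on path 2, 57.5 kcal/mol.

B: What do the two transition states share?

A: By the computed bond orders, the two paths are about the same in the share of its change in bond order that C1-C10 has made and the synchronicity, all at the transition state.

B: And the mean share of bond change at the transition state?

A: In this pair the lower barrier in electronic energy above the minimum at the reactant end of the path at ωB97M-V/def2-TZVP//B3LYP-D3(BJ)/def2-SVP in the gas phase goes with the smaller mean share of their change in bond order that the three forming and breaking bonds have made at the transition state.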